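The reactant end of the path holds two partners, `N#Cc1cccc([C:2]#[N+:1][CH2-:7])c1` and `CN(C)C(=O)[C:6]#[N:3]`. The aryl partner is a benzene ring with two substituents in a meta relation. One is a cyano group, which stays untouched in the drawn change. The other begins at C2, a ring-bound carbon triply bonded to N1; N1 carries the formal positive charge and is bonded to C7, a methylene carbon with the formal negative charge. So C2, N1 and C7 make a chain of three atoms, with the charges on the middle atom and on one end. In the other partner, C6 is triply bonded to N3 and singly bonded to the carbonyl carbon of a dimethylamide group. The change as a whole is drawn as `N#Cc1cccc([C:2]#[N+:1][CH2-:7])c1.CN(C)C(=O)[C:6]#[N:3]>>CN(C)C(=O)[C:6]1=[N:3][CH2:7][N:1]=[C:2]1c1cccc(C#N)c1`. The step drawn here, read from left to right, is a 1,3-dipolar cycloaddition of a nitrile ylide to a cyano group. Two bonds form: C2-C6 joins the aryl-bearing end of the chain to the cyano carbon, and C7-N3 joins the methylene end to the cyano nitrogen. C6-N3 and N1-C2 are each drawn triple in the reactant and double in the product. The drawn product holds a five-membered ring. Its members run C6, N3, C7, N1, C2 and back to C6. C2 keeps the aryl ring, and C6 keeps the dimethylamide group.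

The path can now be followed. What follows is electronic energy at B3LYP-D3(BJ)/def2-SVP in the gas phase, with each barrier counted from the complex of the two partners, wherever nothing else is named. Charges are IAO charges and bond orders are Wiberg bond orders in the IAO basis. How far apart do C2 and C6 stand at the outset, and C7 and N3? The point at 1% of the stretch of the path in which the bonds change has an electronic energy at B3LYP-D3(BJ)/def2-SVP in the gas phase of 3.4 kcal/mol above the complex of the two partners, with 2.61 Å for C2-C6 (bond order 0.06), 2.83 Å for C7-N3 (0.05). Where on the path does the transition state lie? The transition state lies at 39% of the stretch of the path in which the bonds change. How high does it stand? The climb comes out as a 7.9 kcal/mol barrier at B3LYP-D3(BJ)/def2-SVP in the gas phase, in electronic energy, above the complex of the two partners. Beside it stands a 9.6 kcal/mol barrier at ωB97M-V/def2-TZVP//B3LYP-D3(BJ)/def2-SVP in the gas phase, in electronic energy, above the complex of the two partners. How far have the bond changes come at that saddle point? Judged by how far the bond changes have come at the transition state, 24% on average (under 40% early, over 60% late), the transition state is early; the per cent of the stretch says where it lies on the way, which is another measure. Along the path the bonds change in one stage. Back at C2 and C6, and at C7 and N3, the point at 99% of the stretch of the path in which the bonds change has an electronic energy at B3LYP-D3(BJ)/def2-SVP in the gas phase of 44.3 kcal/mol below the complex of the two partners, with 1.58 Å for C2-C6 (bond order 0.97), 1.53 Å for C7-N3 (0.97). The point at 99% of that stretch is not the path's end: its energy stands 10.3 kcal/mol above the minimum at the product end of the path. The calculation gives a -54.6 kcal/mol reaction energy at B3LYP-D3(BJ)/def2-SVP in the gas phase, in electronic energy, between the minima at the two ends of the path.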